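The step `C(CC)#C[C@]1(C(F)(F)F)OCC(N(c2[c:8]cc(cc21)Cl)C[CH:1]=[CH2:4])=O>>[C@@]1(OCC(=O)N2C[CH:1][CH2:4][c:8]3c2c1cc(Cl)c3)(C#CCC)C(F)(F)F` makes one new bond, C4-C8, and breaks none. C4-C1, the carbon-carbon double bond of the allyl group, falls to a single bond. Which groups lie on or next to these atoms? In the reactant, C8 is the aryl carbon with the open valence, and it stands next to the ring carbon that bears the nitrogen. That nitrogen belongs to an amide group and carries the allyl chain: a methylene carbon, then C1, then the terminal C4. In the product the open valence lies on C1, and C4 is a methylene group bonded to both C1 and C8. A chlorine stands on the aryl ring, with one ring carbon between it and C8. The trifluoromethyl and butynyl groups share a quaternary carbon that also bears an oxygen and is bonded to the aryl ring. As drawn, the step is an attack of an aryl radical on an allyl group that makes a six-membered ring.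

How far apart are C4 and C8 at the saddle point, and how far has the double bond stretched there? The transition state has C4-C8 measuring 2.30 Å in the transition structure, with a C4-C1 length of 1.35 Å at the saddle. The double bond itself shows a C4-C1 length of 1.32 Å at the reactant end of the path. The closed ring has C4-C8 of length 1.51 Å at the product end and C4-C1 at 1.49 Å at the end of the path.

How high is the barrier to this closure, and where does the step finish? For the energies, barriers count from the minimum on the reactant side, in gas-phase electronic energy. The origin of the structures and energies is OrbMol v2, which is a neural network potential. The ring closure faces a 5.2 kcal/mol barrier. The step comes out with a reaction energy of -38.6 kcal/mol, between the path's two minima. The barrier is that of a single starting conformer. The potential approximates ωB97M-V with def2-TZVPD.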